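`CC(C)C[C:9]1=[CH:1][C@H:4](C)[N:5]=[N:8][CH2:7]1`

The saturated ring carbon C4 of the reactant bears a methyl group and one hydrogen, and it is the one stereogenic centre of the molecule; the other saturated ring carbon, C7, is an unsubstituted methylene. Next to C7 stands C9, which carries an isobutyl group. C9 is doubly bonded to C1, which carries one hydrogen and has C4 as its other neighbour. The remaining two ring positions are N5 and N8, doubly bonded to each other, with N5 attached to C4 and N8 attached to C7. The reactant, `CC(C)C[C:9]1=[CH:1][C@H:4](C)[N:5]=[N:8][CH2:7]1`, is a six-membered ring of four carbons and two adjacent nitrogens, with one carbon-carbon double bond and one nitrogen-nitrogen double bond.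

The reaction opens this ring and releases both nitrogens as one molecule. C4-N5 breaks and C7-N8 breaks, and no new bond between separate atoms forms. N8-N5 rises to a triple bond, which gives dinitrogen, `N#N`. Among the carbons, C4-C1 rises to a double bond, C9-C7 rises to a double bond, and C1-C9 drops to a single bond.

The organic product is the open-chain diene `[CH2:7]=[C:9](/[CH:1]=[CH:4]/C)CC(C)C`, whose four-carbon backbone runs C7, C9, C1, C4. C7 is now its terminal methylene, and C9 keeps the isobutyl group as a branch on an inner diene carbon. C1 keeps its hydrogen. C4 keeps its methyl group and its hydrogen at the other end of the diene, as a member of a double bond drawn in the (E) form.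

This reaction's class has a card, which rests on 36 reactions of our own computing; each is, as drawn, a retro-Diels-Alder loss of dinitrogen from a 3,6-dihydropyridazine to a diene, and has a path that joins its two ends; all of them are computed here along the path that forms the new stereogenic double bond in the (E) form, start from a 3,6-dihydropyridazine with groups beside nitrogen and on the double bond, and vary in the group on a double-bond carbon of 3,6-dihydropyridazine, with a fixed methyl group on the saturated ring carbon on the far side of the double bond. At ωB97M-V/def2-TZVP//B3LYP-D3(BJ)/def2-SVP in the gas phase, all energies are electronic; a barrier counts from the minimum at the reactant end of the path. On the card the middle eight tenths of the barriers run from 11.6 kcal/mol to 12.9 kcal/mol, around a median of 12.3 kcal/mol. How far such an estimate carries, the members show: left out in turn and given the median of the others, they are missed by 0.5 kcal/mol on the mean; for 97% of them the estimate lies within two kcal/mol. Left out in its turn, this reaction is given 12.3 kcal/mol. The barrier from the calculation itself is 12.8 kcal/mol. Against the card's middle eight tenths this barrier lies at the span's upper edge. The estimate is 0.5 kcal/mol too low; this miss is about as large as the card's mean error, 0.5 kcal/mol. At the saddle point, for C4-N5 eight of ten of the card's reactions have 1.84 Å to 1.90 Å, the card estimates 1.88 Å, and the calculation gives 1.85 Å; for C7-N8 eight of ten of the card's reactions have 1.74 Å to 1.81 Å, the card estimates 1.77 Å, and the calculation gives 1.81 Å. As judged by how far its bonds have changed, the saddle point is early.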